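Let us begin with what the drawing gives us, taking the ethoxy member as it stands: `CCO[C:6]1=[CH:4][CH:9]=[CH:7][C:8](C)(C)[S:1]1>>CCO[C:6](/[CH:4]=[CH:9]\[CH:7]=[C:8](C)C)=[S:1]`. The phenyl member starts from `C[C:8]1(C)[CH:7]=[CH:9][CH:4]=[C:6](c2ccccc2)[S:1]1`. In both rings S1 is bonded to C6 and to C8, and C8 carries two methyl groups. The one thing we change is the group on C6: ethoxy in one member, phenyl in the other. Reading across the arrow, S1-C8 breaks and the ring opens, C4-C6 and C7-C9 drop to single bonds, and C4-C9 and C7-C8 become double, while S1-C6 rises to a double bond. Our varied group therefore stands on C6, next to S1 and on the carbon of that new double bond, and two atoms away from C8 through the sulfur.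

What should such a group do? The forecaster reasoned that a group on C6 would act through the double bond building between S1 and C6. The forecaster expected the oxygen lone pair of the ethoxy group to delocalize into that forming bond. It reasoned that this would help the transition state more than the closed reactant. The forecaster thought that phenyl would stabilize the forming bond only by pi delocalization. It also expected phenyl to conjugate with the diene in the reactant, and it judged that the net effect on the barrier would be small. The forecaster concluded that the ethoxy member would have the lower barrier, and it guessed a size for the gap between the two.

Energies are given in electronic energy at ωB97M-V/def2-TZVP//B3LYP-D3(BJ)/def2-SVP in the gas phase, unless something else is named, and a barrier is counted from the reactant at its lowest located minimum. As to the sign of the effect, the blind forecast that the ethoxy member would have the lower barrier holds: the barrier in electronic energy above the reactant at its lowest located minimum at ωB97M-V/def2-TZVP//B3LYP-D3(BJ)/def2-SVP in the gas phase for the phenyl member, 32.5 kcal/mol, is higher than that for the ethoxy member, 25.4 kcal/mol. The blind forecast of 2.5 kcal/mol for the gap by which the ethoxy member would lie below the other, both barriers taken in electronic energy above the reactant at its lowest located minimum at ωB97M-V/def2-TZVP//B3LYP-D3(BJ)/def2-SVP in the gas phase, came out 4.6 kcal/mol too small. In the calculation, the barrier in electronic energy above the reactant at its lowest located minimum at ωB97M-V/def2-TZVP//B3LYP-D3(BJ)/def2-SVP in the gas phase of the phenyl member lies 7.1 kcal/mol above that of the ethoxy member. For a second look at the two barriers, the barrier in electronic energy above the reactant at its lowest located minimum at B3LYP-D3(BJ)/def2-SVP in the gas phase for the phenyl member, 24.7 kcal/mol, is higher than that for the ethoxy member, 16.4 kcal/mol.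

Now we turn to the two transition states, with one convention on the board: by bond order is meant the Wiberg bond order in the IAO basis, at B3LYP-D3(BJ)/def2-SVP. The bond to ask about in each is S1-C8, the one that breaks. The optimised structures give this comparison: S1-C8 at the transition state of the phenyl member, 2.65 Å, is longer than that bond at the transition state of the ethoxy member, 2.46 Å. As for the place of the saddle point on the path, the transition state is late in both members. We can also look at where the step ends, and there the reaction energy in electronic energy between the separate, relaxed molecules of the two sides at ωB97M-V/def2-TZVP//B3LYP-D3(BJ)/def2-SVP in the gas phase for the phenyl member, 20.1 kcal/mol, is higher than that for the ethoxy member, 5.5 kcal/mol.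

And does the S1-C8 distance at the transition state go along with the barrier here?

In this pair the lower barrier in electronic energy above the reactant at its lowest located minimum at ωB97M-V/def2-TZVP//B3LYP-D3(BJ)/def2-SVP in the gas phase goes with the shorter S1-C8 distance at the transition state.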